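On seeing `O=[C:4]1O[C:5]1(O)[CH2:6][O:1]O` the forecaster thought of the three-membered lactone ring before anything else. C4 is its carbonyl carbon. C5 is the ring carbon that bears a hydroxyl group and the methylene C6, and C6 carries the hydroperoxy group through O1. In the product `[CH2:6]=[C:5](O)O[C:4](=O)[O:1]O` the small ring is gone. The bond C4-O1 forms, C5-C4 breaks and C6-O1 breaks, and C5-C6 rises to a double bond. The reacting atoms C4, C5, C6 and O1 make up a ring of four atoms at the transition state.

The forecaster reasoned that stretching the ring bond between the two carbons should cost little in so small a ring. It reasoned that the carbonyl carbon should welcome the incoming oxygen, and that the two oxygen substituents on the neighbouring ring carbon should steady any positive character arising there. The forecaster argued that the carbon-oxygen bond to the peroxide should be weakened by the second peroxide oxygen. Against these points the forecaster thought that a four-centre transfer would suffer from poor overlap, and that one carbon-oxygen bond would have to give way while its replacement was only partly made. Weighing the two sides, it expected a barrier that the helping features would keep in check. For the geometry, the forecaster pictured the ring carbon-carbon bond as stretched but still present at the saddle point. It expected the breaking carbon-oxygen bond to be stretched to a like or somewhat greater degree, since the forecaster thought that this bond should go before the enol could form. As for the place of the saddle point along the path, the guess was central.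

The optimised structures allow each item to be taken in turn, beginning with the geometry. The ring bond starts with C5-C4 measuring 1.46 Å at the reactant end of the path, and the saddle point shows C5-C4 measuring 1.61 Å at the transition state. The forecast of 1.90 Å for C5-C4 was 0.29 Å too long. The bond from the methylene carbon to the peroxide oxygen starts with C6-O1 measuring 1.40 Å at the reactant end of the path, and the calculation finds C6-O1 measuring 2.00 Å at the transition state. For this second length, the forecast of 1.95 Å for C6-O1 was 0.05 Å too short, which counts as a hit. The new bond completes the four-membered array with C4-O1 measuring 1.63 Å, to be set beside C4-O1 measuring 1.34 Å at the product end of the path. The saddle point has a single imaginary frequency of 769i cm-1.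

How far each bond has come is a matter of bond orders, and here the charges are IAO charges and the bond orders are of Wiberg's kind, in the IAO basis, at B3LYP-D3(BJ)/def2-SVP. By this count C4-O1 has made 57% of its change in bond order at the transition state, and C5-C4 has made 37% of its change in bond order. For the third bond, C6-O1 has made 62% of its change in bond order. In the computed analysis on average the three forming and breaking bonds stand at 52% of their change in bond order. Where the saddle point lies: the blind forecast that the transition state would be central holds: the saddle point is central.

There remains the energy. The convention is this: barriers are counted from the minimum at the reactant end of the path; unless something else is named they are given in electronic energy, in the gas phase, at M06-2X/def2-TZVP//B3LYP-D3(BJ)/def2-SVP. The change from reactant to product is described by a reaction energy in electronic energy between the minima at the two ends of the path at M06-2X/def2-TZVP//B3LYP-D3(BJ)/def2-SVP in the gas phase that comes to -23.8 kcal/mol. The climb to the four-membered array comes out as a barrier of 68.3 kcal/mol in electronic energy above the minimum at the reactant end of the path at M06-2X/def2-TZVP//B3LYP-D3(BJ)/def2-SVP in the gas phase. On this quantity the blind forecast of 28.0 kcal/mol for the barrier in electronic energy above the minimum at the reactant end of the path at M06-2X/def2-TZVP//B3LYP-D3(BJ)/def2-SVP in the gas phase was 40.3 kcal/mol too low.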